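What could the forecaster see? Only the drawn structures, the list of bonds that change, and the kind of number that was wanted. It saw no energy and no distance from any calculation. I start from the same place.

The reactant is `C[C@]12C[C@H]1[O:2][CH2:9]2`. I read it slowly. C9 is a methylene carbon in a four-membered ring, bonded to the ring oxygen O2. A three-membered carbon ring is fused to that ring, and a methyl group sits on the quaternary carbon next to C9. The products are `C[C@]12C[C@H]1[O+:2]=[C-:9]2` and `[H][H]`. So the bookkeeping is short. C9-H9a breaks. C9-H9b breaks. H9a-H9b forms. Both hydrogens leave from one carbon, and the three reacting atoms C9, H9a and H9b make a ring of three at the saddle point. In the drawing O2-C9 rises to a double bond, with a plus on O2 and a minus on C9. The rest of the skeleton keeps its connections.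

Now the forecast. The forecaster reasoned that two bonds from carbon to hydrogen would have to be paid for with a single new bond between the hydrogens, and that a divalent carbon would be left behind. It expected a very costly step on that ground. The forecaster argued that a lone pair on O2 should help the emerging carbon centre, and that this help should already be felt at the saddle point. Against that, the forecaster thought the rigid fused frame would make the bent arrangement at C9 harder to reach. Weighing both, it guessed a barrier somewhat below what a plain alkane would need.

On geometry, the forecaster expected an uneven and late saddle point. It pictured H9a as the hydrogen that would stay near C9, while H9b would already be removed from it. The forecaster assumed that the pair H9a-H9b would be almost at the separation of free dihydrogen.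

I commit to that as the expectation and turn to the calculation. Geometry comes before energy. The saddle point shows lengths of 0.97 Å for H9a-H9b and 1.87 Å for C9-H9a and 1.26 Å for C9-H9b at the transition state. For reference, the start has a C9-H9a distance of 1.10 Å at the reactant end of the path and a C9-H9b distance of 1.10 Å, and the finish has an H9a-H9b distance of 0.76 Å at the product end of the path. On the two hydrogens, C9-H9a at the transition state, 1.87 Å, is longer than C9-H9b, 1.26 Å. So the guess that H9a would be the hydrogen to stay near C9 does not hold: it is H9b that stays near.

How far along is each bond? A convention is needed here: by bond order is meant the Wiberg bond order in the IAO basis, by charge the IAO charge, at B3LYP-D3(BJ)/def2-SVP. With it, H9a-H9b has made 38% of its change in bond order at the transition state, and C9-H9a has made 49% of its change in bond order. Likewise C9-H9b has made 40% of its change in bond order. The calculation finds that on average the three forming and breaking bonds stand at 42% of their change in bond order. It also finds that along the path the bonds change in one stage. The oxygen link appears as O2-C9 with a bond order of 1.15 at the transition state.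

Now the energy. The convention, said once: the level is M06-2X/def2-TZVP//B3LYP-D3(BJ)/def2-SVP in the gas phase and the energies are given in electronic energy, unless something else is named; a barrier is counted from the minimum at the reactant end of the path. The calculation gives a 95.6 kcal/mol barrier in electronic energy above the minimum at the reactant end of the path at M06-2X/def2-TZVP//B3LYP-D3(BJ)/def2-SVP in the gas phase. The products lie at a reaction energy of 77.3 kcal/mol in electronic energy between the minima at the two ends of the path at M06-2X/def2-TZVP//B3LYP-D3(BJ)/def2-SVP in the gas phase. How does the choice of functional show up? The same saddle point gives a barrier in electronic energy above the minimum at the reactant end of the path in the gas phase of 89.3 kcal/mol at B3LYP-D3(BJ)/def2-SVP, 92.9 kcal/mol at ωB97M-V/def2-TZVP and 95.6 kcal/mol at M06-2X/def2-TZVP.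

I go through the guesses one at a time. On the height of the climb: the blind forecast of 80.0 kcal/mol for the barrier in electronic energy above the minimum at the reactant end of the path at M06-2X/def2-TZVP//B3LYP-D3(BJ)/def2-SVP in the gas phase came out 15.6 kcal/mol too low. On the hydrogen pair: the blind forecast of 0.98 Å for H9a-H9b at the transition state came out 0.01 Å too long, which counts as a hit. On the second carbon to hydrogen distance: the forecast of 1.65 Å for C9-H9b came out 0.39 Å too long. On the place of the saddle point along the path: the blind forecast that the transition state would be late does not hold: this is a central transition state.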